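`CO[C:9]1=[CH:8][CH:5]=[CH:4]C1.c1coc([CH:6]=[O:3])n1`

Start with the two partners as drawn. In the five-membered ring a methoxy group sits on C9, which is double-bonded to C8, while C5 is double-bonded to C4, and a ring methylene links C4 to C9. On the other partner the aldehyde carbon C6 carries an oxazole ring and is double-bonded to O3. The reaction as drawn is `CO[C:9]1=[CH:8][CH:5]=[CH:4]C1.c1coc([CH:6]=[O:3])n1>>CO[C@:9]12C[C@H:4]([CH:5]=[CH:8]1)[O:3][C@H:6]2c1ncco1`. As drawn, from left to right, this step is a hetero-Diels-Alder reaction of a diene with a heterodienophile. C9-C6 and C4-O3 form in the same step, C8-C5 rises to a double bond, and C9-C8, C5-C4 and C6-O3 each drop to a single bond. The path is the exo one, with a ring of six reacting atoms at the transition state.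

The forecaster reasoned that the methoxy group makes this diene rich in electrons. It reasoned that the oxazole ring makes the aldehyde poor in electrons. The forecaster thought that joining C6 to the methoxy-bearing C9 would set the polarization of the carbonyl against that of the diene. It expected the transition state to lose part of the help from charge transfer, and it expected a dearer climb for that. The forecaster judged that a diene held cis in its ring would keep the climb in bounds. The forecaster reasoned that the step trades two pi bonds for a carbon-carbon and a carbon-oxygen sigma bond. It expected a carbonyl to gain less from addition than an alkene would, and it expected the tight bicycle and the lost conjugation with the methoxy group to trim the gain further. The step should still end downhill.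

The setting, unless another is named: electronic energy, ωB97M-V/def2-TZVP//B3LYP-D3(BJ)/def2-SVP, the gas phase, with a barrier measured from the separated molecules. The calculation places the saddle point at a barrier of 19.3 kcal/mol above the separated molecules, in electronic energy at ωB97M-V/def2-TZVP//B3LYP-D3(BJ)/def2-SVP in the gas phase. The blind forecast of 27.0 kcal/mol for the barrier in electronic energy above the separated molecules at ωB97M-V/def2-TZVP//B3LYP-D3(BJ)/def2-SVP in the gas phase proved 7.7 kcal/mol too high.

Now the kinds of energy, one at a time. Zero-point energy brings a barrier of 21.0 kcal/mol above the separated molecules, in electronic energy with zero-point energy at ωB97M-V/def2-TZVP//B3LYP-D3(BJ)/def2-SVP in the gas phase. Enthalpy comes out as a barrier of 20.3 kcal/mol above the separated molecules, in enthalpy at ωB97M-V/def2-TZVP//B3LYP-D3(BJ)/def2-SVP in the gas phase. Free energy then shows a barrier of 34.6 kcal/mol above the separated molecules, in free energy (harmonic, 1 atm) at ωB97M-V/def2-TZVP//B3LYP-D3(BJ)/def2-SVP in the gas phase.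

The treatment of low modes after Grimme places each vibration's entropy between that of a harmonic oscillator and that of a free rotor, the softer the vibration the closer to the rotor, while zero-point energy and enthalpy stay harmonic. That treatment brings a barrier of 35.1 kcal/mol above the separated molecules, in free energy (low modes after Grimme, 1 atm) at ωB97M-V/def2-TZVP//B3LYP-D3(BJ)/def2-SVP in the gas phase. The other standard state gives a barrier of 33.2 kcal/mol above the separated molecules, in free energy (low modes after Grimme, 1 M) at ωB97M-V/def2-TZVP//B3LYP-D3(BJ)/def2-SVP in the gas phase. Its harmonic counterpart is a barrier of 32.7 kcal/mol above the separated molecules, in free energy (harmonic, 1 M) at ωB97M-V/def2-TZVP//B3LYP-D3(BJ)/def2-SVP in the gas phase.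

From where should a chemist count? The two partners can also start from the complex they form, and that zero gives a barrier of 26.4 kcal/mol above the complex of the two partners, in electronic energy at ωB97M-V/def2-TZVP//B3LYP-D3(BJ)/def2-SVP in the gas phase. On the same zero, free energy shows a barrier of 29.0 kcal/mol above the complex of the two partners, in free energy (harmonic, 1 atm) at ωB97M-V/def2-TZVP//B3LYP-D3(BJ)/def2-SVP in the gas phase. The distance between the two zeros has its own figure. Counted from the complex of the two partners the barrier in electronic energy at B3LYP-D3(BJ)/def2-SVP in the gas phase is 9.9 kcal/mol higher than counted from the separated molecules. One caution: in a basis of this size each partner borrows the other's basis functions once the two are close, which lowers the complex and the transition state by a few kcal/mol against the separated molecules (basis-set superposition).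

Now to where the step leads. The step closes with a reaction energy that comes to -9.4 kcal/mol between the separate, relaxed molecules of the two sides, in electronic energy at ωB97M-V/def2-TZVP//B3LYP-D3(BJ)/def2-SVP in the gas phase. The blind forecast of -13.0 kcal/mol for the reaction energy in electronic energy between the separate, relaxed molecules of the two sides at ωB97M-V/def2-TZVP//B3LYP-D3(BJ)/def2-SVP in the gas phase proved 3.6 kcal/mol too low. The path shows a reaction energy that comes to -2.4 kcal/mol between the minima at the two ends of the path, in electronic energy at ωB97M-V/def2-TZVP//B3LYP-D3(BJ)/def2-SVP in the gas phase. The geometry method returns a reaction energy that comes to 4.5 kcal/mol between the minima at the two ends of the path, in electronic energy at B3LYP-D3(BJ)/def2-SVP in the gas phase.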